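At the reactant end of the path, before any bond has started to change, two molecules lie side by side. What are they? One is ammonia borane, `[BH3-][NH3+]`, and the other is a benzaldehyde that carries a cyano group on its ring, `N#Cc1cccc(C=O)c1`. The reaction as drawn, with its reacting atoms labelled, is `[BH3-:6][NH3+:3].N#Cc1cccc([CH:7]=[O:5])c1>>[BH2:6][NH2:3].N#Cc1cccc([CH2:7][OH:5])c1`. As drawn, from left to right, this step is a transfer of two hydrogens from an amine borane to a carbonyl group.

What sits on the boron and nitrogen of the first partner? B6 carries three hydrogens, H6 among them, and is drawn with a formal negative charge. N3 also carries three hydrogens, H3 among them, and is drawn with a formal positive charge. A single bond joins B6 to N3, and the molecule has no further atoms: this partner bears no carbon group at either reacting atom.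

What sits at the reacting atoms of the second partner? C7 is the aldehyde carbon. It is doubly bonded to O5, carries one hydrogen of its own and is joined to a six-membered benzene ring. O5 has no other neighbour. The cyano group stands on the same ring, and one ring carbon lies between the ring atom that bears it and the ring atom that bears C7. The cyano group is therefore attached to the ring, apart from the reacting atoms.

Which bonds form, and which break? Two bonds form, H3-O5 and H6-C7. Two bonds break, H3-N3 and B6-H6. H3 thus passes from nitrogen to oxygen, and H6 passes from boron to carbon. C7-O5 drops to a single bond. Each of these changes belongs to the same step.

What stands at the product end? The borane partner has become `[BH2:6][NH2:3]`, in which B6 and N3 each carry two hydrogens and neither atom is drawn with a formal charge. The aldehyde has become a benzyl alcohol, `N#Cc1cccc([CH2:7][OH:5])c1`. C7 now carries two hydrogens, the former H6 being one of them, and O5 carries the former H3. The ring and its cyano group are drawn unchanged on both sides.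

Energies are electronic, at B3LYP-D3(BJ)/def2-SVP in the gas phase, counted from the complex of the two partners; how far a bond has come means the share made of its change in Wiberg bond order between the path's two ends. 12.1 kcal/mol up to the saddle point, -13.8 kcal/mol from end to end of the path. At the saddle point H3-O5 measures 1.35 Å (bond order 0.30), H6-C7 measures 1.40 Å (bond order 0.42), H3-N3 measures 1.16 Å (bond order 0.59) and B6-H6 measures 1.37 Å (bond order 0.51). 38%: so far, on the mean, the four forming and breaking bonds have come at the saddle point; over 97 steps of the class, computed alike, the median is 38%, and the middle eight tenths run from 35% to 41%: this step lies inside that span. Halved at the median of their reaction energies, -15.3 kcal/mol, these steps show a median of 38% at the saddle points of the more downhill half and of 39% in the other half: within a point of each other: in this class the two halves do not part; this step is of the less downhill half. Beside two other classes computed alike, from the most downhill on, each with its median reaction energy and the median of how far the bonds have come at its saddle points: 274 steps of the kind a retro-Diels-Alder loss of dinitrogen from a 3,6-dihydropyridazine to a diene: -31.5 kcal/mol, 38%; this step's own class, 97 steps: -15.3 kcal/mol, 38%; 210 steps of the kind a Diels-Alder reaction of an azine with an alkene: -7.0 kcal/mol, 42%. On a next step of this step's class allow for 3 points to either side of the class's median: eight of ten or more of its steps lie within that. At the more reliable ωB97M-V/def2-TZVP the median reaction energy for the Diels-Alder reaction of an azine with an alkene would be about -13 kcal/mol in place of -7.0 kcal/mol.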